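Groups first, as drawn in `C[S@@:1]([CH2:2][C:8](Br)=[CH2:4])=[O:3]>>C[S:1][O:3][CH2:4][C:8](Br)=[CH2:2]`: S1 carries a methyl group, the oxygen O3 and the methylene carbon C2. C2 is joined to C8, and C8 bears a bromine atom and a double bond to the methylene end C4. The reactant is a sulfoxide with a chain of three carbons on sulfur and bromine on the middle one. O3 and C4 are the two atoms that have to meet, and they stand at opposite ends of the stretch O3, S1, C2, C8, C4. At the transition state those five atoms form a ring: C4-O3 forms and C2-S1 breaks. Along the chain, C4-C8 drops to a single bond and C8-C2 rises to a double bond, and S1-O3 drops to a single bond. The product is an open chain: O3 now links S1 to C4, S1 bears the methyl group and O3, and C2 is the methylene end of the double bond.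

32 reactions that we have computed ourselves make up a card (the numbers of one class's reactions, counted together) of this reaction's class: each is, as drawn, a [2,3]-sigmatropic rearrangement of an allylic sulfoxide or selenoxide (the Mislow-Evans type); all of them start from allyl methyl sulfoxide, an allyl methyl sulfoxide with a group on the middle carbon, an (E) group on the far end carbon or two methyl groups on the far end carbon of the allyl part, or a sulfoxide with an unsubstituted allyl group and a carbon group other than methyl on sulfur; they have 6 to 11 non-hydrogen atoms in all. A barrier counts from the minimum at the reactant end of the path; all energies are electronic, at ωB97M-V/def2-TZVP//B3LYP-D3(BJ)/def2-SVP in the gas phase. The card's median barrier is 25.6 kcal/mol, and eight of ten of its barriers lie between 23.8 kcal/mol and 28.6 kcal/mol. On its own members, one left out at a time, the card's estimate errs by 1.6 kcal/mol on the mean and stays within two kcal/mol for 75% of them. For this reaction the estimate, the median of the other members, is 25.6 kcal/mol. For this reaction the calculation gives a barrier of 26.6 kcal/mol. The range of eight in ten of the card's barriers has this one inside it. The estimate missed by 1.0 kcal/mol, too low; that is smaller than the card's mean error of 1.6 kcal/mol. At the saddle point, for C4-O3 eight of ten of the card's reactions have 2.02 Å to 2.12 Å, the card estimates 2.07 Å, and the calculation gives 2.03 Å; for C2-S1 eight of ten of the card's reactions have 2.42 Å to 2.54 Å, the card estimates 2.49 Å, and the calculation gives 2.48 Å.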